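Start with what hangs on each ketene as drawn. In `[CH2:2]=[C:4]=O` the methylene end, C2, carries two hydrogens and the neighbouring carbon, C4, carries one oxygen. In `C[C:6](=[C:5]=O)C(C)C` the end carbon, C6, carries a methyl group and an isopropyl group, and its neighbour, C5, carries one oxygen. The reaction as drawn is `O=[C:4]=[CH2:2].CC(C)[C:6](C)=[C:5]=O>>CC(C)[C@:6]1(C)[C:4](=O)[CH2:2][C:5]1=O`. The step drawn here, read from left to right, is a [2+2] cycloaddition of two ketenes to a cyclobutane-1,3-dione.

Each molecule brings the same unit: a carbon with oxygen on it, double-bonded to a carbon with substituents on it. The drawing pairs these units crosswise. The methylene carbon C2 of the one molecule joins C5, the oxygen-bearing carbon of the other, and C2-C5 is a new bond. The oxygen-bearing carbon C4 joins C6, the carbon with the methyl and isopropyl groups, and C4-C6 is a new bond. Both new bonds run between the two molecules. Inside the molecules, C2-C4 drops to a single bond, and C6-C5 drops to a single bond. The carbon-oxygen double bonds are drawn on both sides of the arrow, and the methyl and isopropyl groups are drawn unchanged. No atom is lost or gained, so every atom of both ketenes stands in the product.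

What is new in `CC(C)[C:6]1(C)[C:4](=O)[CH2:2][C:5]1=O` is a four-membered ring that runs C6, C4, C2, C5 and back to C6. The two carbonyl carbons, C4 and C5, are separated by the methylene C2 on one side and by C6 on the other, and C6 now bears four carbons.

Both barriers count from the separated molecules, at B3LYP-D3(BJ)/def2-SVP in the gas phase, with geometries and harmonic frequencies of that level; in this class two molecules meet at the saddle point. Zero-point energy is what a molecule's vibrations keep at absolute zero; a barrier takes in its change from starting point to saddle point. The barrier goes from 18.8 kcal/mol in electronic energy to 20.7 kcal/mol with zero-point energy: by +1.9 kcal/mol. In the 99 reactions counted for this class the median correction is +1.2 kcal/mol, four in five from +0.7 kcal/mol to +1.7 kcal/mol. What to try on a further reaction of the class: add 1.2 kcal/mol, allow a margin of 0.5 kcal/mol; at least four cases in five stayed inside that. 18.8 kcal/mol plus 1.2 kcal/mol makes 20.0 kcal/mol; computed: 20.7 kcal/mol; the gap, 0.7 kcal/mol, lies outside the margin.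

How often such an estimate holds was counted on some computed cases of the class; for further cases it may hold less often.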